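As drawn, the reacting end of `ON(O)CC[N:5]=[O:2]` is a nitroso group: N5 is doubly bonded to O2 and carries, as its only other neighbour, a methylene carbon. That carbon is joined to a second methylene, which bears a nitrogen with two hydroxyl groups, so this group stands two carbons away from N5. The partner is ammonia, `[NH3:4]`, whose nitrogen N4 carries H4 and two further hydrogens. In the product `ON(O)CC[N:5]([OH:2])[NH2:4]` N5 is bonded to N4 and O2 is bonded to the former H4. Three changes can be read from the drawings: N5-N4 forms, O2-H4 forms, and N4-H4 breaks. The N5-O2 bond drops to a single bond. The four reacting atoms N5, O2, H4 and N4 make up a ring of four at the transition state.

From the structures alone, the forecaster reasoned that a four-membered arrangement is tight and should be costly. It reasoned that the nitroso nitrogen should take up a nucleophile readily and that O2 should accept a proton readily. The forecaster thought that parting with the hydrogen on N4 would be the expensive part, and its figure for the barrier was expected to reflect this balance. On the sequence, the forecaster pictured H4 already leaning toward O2 in the complex, so that O2-H4 would develop before N4-H4 lets go. The forecaster argued that charge separation would build through nitrogen-nitrogen bond formation and that the proton would then hop, giving a path in two stages. It expected one transition state placed centrally.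

Two conventions are needed to follow the path. In what follows, by bond order is meant the Wiberg bond order in the IAO basis, by charge the IAO charge. For the energies, barriers are counted from the complex of the two partners; unless something else is named they are given in electronic energy, in the gas phase, at B3LYP-D3(BJ)/def2-SVP.

The place to look at the start of the stretch is the distance between the two nitrogens and the position of H4 relative to O2: at 3% of the stretch of the path in which the bonds change the electronic energy at B3LYP-D3(BJ)/def2-SVP in the gas phase is 11.3 kcal/mol above the complex of the two partners, with N5-N4 at 2.25 Å (bond order 0.16), O2-H4 at 2.55 Å (0.00), N4-H4 at 1.02 Å (0.93). The next thing to look at is the same three contacts in the middle of the stretch: at 50% of that stretch the energy is 32.3 kcal/mol, with N5-N4 at 1.70 Å (bond order 0.59), O2-H4 at 1.99 Å (0.04), N4-H4 at 1.02 Å (0.86).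

Which of the bonds moves first? As for the nitrogen-nitrogen bond and the proton's arrival, along the path O2-H4 lags behind N5-N4. With respect to the bond that releases the proton, along the path N5-N4 changes before N4-H4. On the two bonds to H4: the blind forecast that O2-H4 would change before N4-H4 along the path stays open: the calculation does not settle it.

Where does the top of the path lie? The calculation places it as follows: the transition state lies at 72% of the stretch of the path in which the bonds change. On its position: the blind forecast that the transition state would be central holds: judged by how far the bond changes have come, the transition state is central. On the shape of the path: the forecast that the path would run in two stages does not hold: the path has a single stage.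

How high is the top? The calculation gives a barrier in electronic energy above the complex of the two partners at B3LYP-D3(BJ)/def2-SVP in the gas phase that comes to 42.7 kcal/mol. With the energy re-evaluated on the same geometries, it gives a barrier in electronic energy above the complex of the two partners at ωB97M-V/def2-TZVP//B3LYP-D3(BJ)/def2-SVP in the gas phase that comes to 40.7 kcal/mol. On the height: the blind forecast of 32.0 kcal/mol for the barrier in electronic energy above the complex of the two partners at B3LYP-D3(BJ)/def2-SVP in the gas phase came out 10.7 kcal/mol too low.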